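The bonds that have to be made and broken are read off the labelled reaction `O=[C:9]1[CH:2]=[C:5](Cl)[C@@H:8]1Oc1ccccc1>>O=[C:9]=[CH:2]/[C:5](Cl)=[CH:8]/Oc1ccccc1`. The step drawn here, read from left to right, is an electrocyclic ring opening of a cyclobutenone to a vinylketene. On the left stands a four-membered carbocycle that holds a ketone carbonyl and one carbon-carbon double bond. On the right stands an open chain with no such carbocycle. In the reactant the ring runs from C9 to C2, from C2 to C5, from C5 to C8 and from C8 back to C9. C9 is the carbonyl carbon. C2 carries a hydrogen and is joined to C5 by the drawn double bond. C5 carries the chlorine. C8 is the saturated ring carbon: it carries a hydrogen and the phenoxy group, bound through that group's oxygen, and it is drawn as a stereocentre.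

Reading the two sides against each other, one bond breaks: C9-C8, which joins the carbonyl carbon to the carbon that bears the phenoxy group. No bond forms between atoms that were apart in the reactant. The other changes lie in bonds that are present on both sides. C9-C2 rises to a double bond, and C9 then has a double bond to each of its two neighbours, the oxygen and C2, which makes up the ketene unit. C5-C8 rises to a double bond. C2-C5 drops to a single bond. In a drawing with curved arrows, the electron pair of C9-C8 moves into C5-C8, and the second electron pair of C2-C5 moves into C9-C2. The drawing places all of these changes in the same step.

The groups at the reacting atoms can be read off as well. The chlorine stays on C5, which is bonded to C2 and C8 on both sides of the reaction. The phenoxy group stays on C8, at one end of the breaking bond. In the product C8 is an alkene carbon with its hydrogen and the phenoxy group, and its stereocentre is gone. The product is drawn with the chlorine and the phenoxy oxygen on the same side of C5-C8. The carbonyl oxygen stays on C9, and the aryl part of the phenoxy group appears in no bond change.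

How far a bond has come means the share that it has made of its change in Wiberg bond order between the path's two ends; energies are electronic, at B3LYP-D3(BJ)/def2-SVP, in the gas phase, counted from the minimum at the reactant end of the path. The barrier comes to 19.1 kcal/mol, the reaction energy to -1.9 kcal/mol. The saddle point has C9-C8 at 2.10 Å (bond order 0.40). 57%: so far the breaking bond has come at the saddle point; over 632 steps of the class, computed alike, the median is 59%, and the middle eight tenths run from 56% to 63%: this step lies at the lower edge of that span, within a point of its end. These steps split at their median reaction energy, -1.5 kcal/mol: the half with the lower reaction energies has its saddle points at a median of 58%, the other half at 60%: in this class the bonds have come less far at the saddle points of the steps with the lower reaction energies; this step is of the half with the lower reaction energies. Three classes computed alike, in the order of their median reaction energies, each with that median and with the median of how far the bonds have come at its saddle points: a retro-Diels-Alder loss of dinitrogen from the bicyclic adduct of an azine and an alkene, 196 steps: -35.2 kcal/mol, 39%; a rearrangement of an isocyanide to a nitrile, 195 steps: -19.3 kcal/mol, 61%; this step's class, 632 steps: -1.5 kcal/mol, 59%. Within 4 points of the median of this step's class: there lie eight of ten or more of its steps, and so much a next step of the class has to allow for; less far the lower that next step's reaction energy.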